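If these two molecules meet, which bonds can they make, and how high does each route lie?

Start with the drawing. In `C/[N+:6]([CH2-:2])=[CH:4]/C` the middle atom is N6, which carries a methyl group and a formal plus charge. On one side of N6 stands C2, a methylene end with a formal minus charge. On the other side, joined to N6 by a double bond, stands C4, which carries a methyl group. The second molecule, `C/[CH:9]=[CH:8]/OC(F)(F)F`, has a double bond between C9 and C8. C9 carries a methyl group, and C8 carries the trifluoromethoxy group through its oxygen.

Now the fork. C2 and C4 are the two ends of the first molecule, and C8 and C9 are the two ends of the second, giving two ways to pair them. One pairing forms C4-C9 and C2-C8, as in `C/[N+:6]([CH2-:2])=[CH:4]/C.C/[CH:9]=[CH:8]/OC(F)(F)F>>C[N:6]1[CH2:2][C@@H:8](OC(F)(F)F)[C@H:9](C)[C@@H:4]1C`. Here the two methyl-bearing carbons become neighbours. The other forms C4-C8 and C2-C9, as in `C/[N+:6]([CH2-:2])=[CH:4]/C.C/[CH:9]=[CH:8]/OC(F)(F)F>>C[N:6]1[CH2:2][C@H:9](C)[C@@H:8](OC(F)(F)F)[C@H:4]1C`. Here the oxygen-bearing carbon becomes the neighbour of C4. Either way a ring of five atoms closes, three from the first molecule and two from the second, C4-N6 drops to a single bond, and C9-C8 drops to a single bond.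

Each pairing then divides by name. Paths 1 and 2 share the first pairing, with path 1 endo and path 2 exo. Endo and exo go by the alkene's methyl group here, and not by its ether group. Paths 3 and 4 share the second, with path 3 endo and path 4 exo. The four rings are `C[C@H]1[C@H](OC(F)(F)F)CN(C)[C@H]1C` on path 2, `C[C@@H]1[C@H](OC(F)(F)F)[C@@H](C)CN1C` on path 3, `C[C@@H]1CN(C)[C@H](C)[C@H]1OC(F)(F)F` on path 4 and `C[C@@H]1[C@@H](OC(F)(F)F)CN(C)[C@H]1C` on path 1.

What is open? How far have the new bonds come at each transition state, how high is each barrier, and does the pairing or the name separate the paths?

We follow each path by its two forming bonds, and the bond orders are of Wiberg's kind, in the IAO basis, at B3LYP-D3(BJ)/def2-SVP. For the heights, unless something else is named, barriers are counted from the separated molecules and given in electronic energy, in the gas phase, at ωB97M-V/def2-TZVP//B3LYP-D3(BJ)/def2-SVP.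

Begin with path 2. C4-C9 has made 24% of its change in bond order at the transition state of path 2, and C2-C8 has made 27% of its change in bond order. This exo path has a barrier of 2.4 kcal/mol in electronic energy above the separated molecules at ωB97M-V/def2-TZVP//B3LYP-D3(BJ)/def2-SVP in the gas phase on path 2. Its ring comes with a reaction energy of -73.1 kcal/mol in electronic energy between the separate, relaxed molecules of the two sides at ωB97M-V/def2-TZVP//B3LYP-D3(BJ)/def2-SVP in the gas phase on path 2.

Turn to the second pairing and path 3. C4-C8 has made 25% of its change in bond order at the transition state of path 3, and C2-C9 has made 28% of its change in bond order. This endo path has a barrier of 3.7 kcal/mol in electronic energy above the separated molecules at ωB97M-V/def2-TZVP//B3LYP-D3(BJ)/def2-SVP in the gas phase on path 3. Its ring comes with a reaction energy of -73.0 kcal/mol in electronic energy between the separate, relaxed molecules of the two sides at ωB97M-V/def2-TZVP//B3LYP-D3(BJ)/def2-SVP in the gas phase on path 3.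

Path 4 keeps that pairing under the name exo. C4-C8 has made 24% of its change in bond order at the transition state of path 4, and C2-C9 has made 24% of its change in bond order. The calculation gives this path a barrier of 0.7 kcal/mol in electronic energy above the separated molecules at ωB97M-V/def2-TZVP//B3LYP-D3(BJ)/def2-SVP in the gas phase on path 4. Its ring comes with a reaction energy of -74.4 kcal/mol in electronic energy between the separate, relaxed molecules of the two sides at ωB97M-V/def2-TZVP//B3LYP-D3(BJ)/def2-SVP in the gas phase on path 4.

Path 1 returns to the first pairing under the name endo. C4-C9 has made 25% of its change in bond order at the transition state of path 1, and C2-C8 has made 24% of its change in bond order. This path has a barrier of 1.7 kcal/mol in electronic energy above the separated molecules at ωB97M-V/def2-TZVP//B3LYP-D3(BJ)/def2-SVP in the gas phase on path 1. Its ring comes with a reaction energy of -73.8 kcal/mol in electronic energy between the separate, relaxed molecules of the two sides at ωB97M-V/def2-TZVP//B3LYP-D3(BJ)/def2-SVP in the gas phase on path 1.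

Now set the barriers side by side. The four paths span a range of 3.0 kcal/mol between the lowest and the highest value of the barrier in electronic energy above the separated molecules at ωB97M-V/def2-TZVP//B3LYP-D3(BJ)/def2-SVP in the gas phase in the series. The highest barrier in electronic energy above the separated molecules at ωB97M-V/def2-TZVP//B3LYP-D3(BJ)/def2-SVP in the gas phase in the series is 3.7 kcal/mol, on path 3. The barrier in electronic energy above the separated molecules at ωB97M-V/def2-TZVP//B3LYP-D3(BJ)/def2-SVP in the gas phase on path 2, 2.4 kcal/mol, is higher than that on path 4, 0.7 kcal/mol. And the remaining pair? The barrier in electronic energy above the separated molecules at ωB97M-V/def2-TZVP//B3LYP-D3(BJ)/def2-SVP in the gas phase of path 4 and that of path 1 lie 1.0 kcal/mol apart, which counts as about the same. Path 4 and path 1 lie too close to name a winner.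

What sets the transition states apart? Take the bonds one question at a time. Where does each transition state stand between the two ends of its path? The transition state is early in all four paths. Does one new bond run ahead of its partner? At the transition state of path 2, C2-C8 and C4-C9 are about equally far along, and C2-C9 and C4-C8 are about equally far along at the transition state of path 3. For the other two paths, C4-C8 and C2-C9 are about equally far along at the transition state of path 4, and at the transition state of path 1, C4-C9 and C2-C8 are about equally far along.

One number describes each pair of new bonds at its saddle point. Path 2 shows a synchronicity of 0.95 at the transition state of path 2, and path 3 shows a synchronicity of 0.94 at the transition state of path 3. Path 4 shows a synchronicity of 1.00 at the transition state of path 4, and path 1 shows a synchronicity of 0.98 at the transition state of path 1.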